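How does the step `FC(F)(F)[C:8]#[N+:3][S-:4].CN(C)C(=O)[C:6]#[N:2]>>CN(C)C(=O)[c:6]1[s:4][n:3][c:8](C(F)(F)F)[n:2]1` run, and how high is its barrier?

A trifluoromethyl group sits on C8, which is triple-bonded to N3; N3 carries a formal positive charge and is joined to S4, which carries a formal negative charge. A dimethylamide group sits on C6, which is triple-bonded to N2. As drawn, from left to right, this step is a 1,3-dipolar cycloaddition of a nitrile sulfide to a nitrile. Partner A is `FC(F)(F)[C:8]#[N+:3][S-:4]`, which bears N3, S4 and C8, and partner B is `CN(C)C(=O)[C:6]#[N:2]`, which bears N2 and C6.

Two bonds form, C8-N2 and S4-C6, and both triple bonds as drawn, C8-N3 and N2-C6, end up inside the new ring. The product holds a five-membered ring. Three questions are open. Does the step pass through an intermediate? How far have the bonds come at the saddle point? Which partner gives electrons?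

Along the path the bonds change in one stage. Throughout, by bond order is meant the Wiberg bond order in the IAO basis, by charge the IAO charge, at B3LYP-D3(BJ)/def2-SVP. The optimised saddle point has C8-N2 at 2.29 Å and S4-C6 at 2.56 Å at the transition state, with a single imaginary frequency of 231i cm-1. The two forming bonds carry a C8-N2 bond order of 0.18 at the transition state and an S4-C6 bond order of 0.24. The two triple bonds stand at a C8-N3 bond order of 2.26 and an N2-C6 bond order of 2.63. On average the two forming bonds stand at 17% of their change in bond order, and the saddle point is early. As for the electrons, partner A has given up 0.11 e of charge at the transition state, and partner B has taken up 0.11 e of charge at the transition state.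

Now the energies, starting with the cost of bending each partner into shape. Here barriers are counted from the separated molecules; unless something else is named they are given in free energy (harmonic, 1 M), in the gas phase, at ωB97M-V/def2-TZVP//B3LYP-D3(BJ)/def2-SVP. The electronic distortion energy of partner A at B3LYP-D3(BJ)/def2-SVP in the gas phase, 11.2 kcal/mol, is larger than that of partner B, 7.0 kcal/mol. Set against this stands an electronic interaction energy of -15.8 kcal/mol between the two distorted partners at the transition state at B3LYP-D3(BJ)/def2-SVP in the gas phase.

How high is the step, then? The calculation gives a barrier of 15.1 kcal/mol in free energy (harmonic, 1 M) above the separated molecules at ωB97M-V/def2-TZVP//B3LYP-D3(BJ)/def2-SVP in the gas phase. Where does the step end? It ends at the ring, with a -54.2 kcal/mol reaction energy in free energy (harmonic, 1 M) between the separate, relaxed molecules of the two sides at ωB97M-V/def2-TZVP//B3LYP-D3(BJ)/def2-SVP in the gas phase.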